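`C[N@@H+:7](c1ccccc1)[BH3-:6].[CH2:2]=[O:1]`

On the left of the drawing, N7 carries a methyl group, a phenyl ring and the hydrogen H7, and it is bonded to B6, which carries three hydrogens, H6 among them; the other molecule is a plain carbonyl group, with C2 double-bonded to O1 and two hydrogens on C2: `C[N@@H+:7](c1ccccc1)[BH3-:6].[CH2:2]=[O:1]>>C[N:7](c1ccccc1)[BH2:6].[CH3:2][OH:1]`. As drawn, from left to right, this step is a transfer of two hydrogens from an amine borane to a carbonyl group. Here partner A is `[BH3-:6][N@@H+:7](C)c1ccccc1`, which bears H6, H7, B6 and N7, and partner B is `[CH2:2]=[O:1]`, which bears O1 and C2.

Start with the bookkeeping, as with any drawn step. On the left, N7 bears a formal positive charge and B6 a formal negative charge, and on the right both are neutral. The bonds H7-N7 and B6-H6 break. The bonds H6-C2 and H7-O1 form. C2-O1 drops to a single bond, which leaves an alcohol on the right. B6 and N7 stay joined, and the phenyl and methyl groups stay on N7.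

What should a chemist make of this from the structures alone? The forecaster pictured one cyclic transfer with the hydride from boron moving ahead of the proton from nitrogen. It reasoned that the phenyl ring on N7 would make H7 acidic and the hydrogens on boron somewhat less hydridic. The forecaster argued that the oxygen would turn strongly basic only once hydride had begun to land on C2. H7 would then stay largely on nitrogen at the saddle point. The forecaster concluded that B6-H6 would be clearly stretched and H7-N7 only slightly stretched, with B6-H6 the bond further along. On the energy side, it thought the reactive carbonyl partner would ease the electronic part of the barrier. Bringing two molecules into an ordered ring should add an entropic penalty to the free-energy barrier.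

Now the calculation. The two bonds that must break start out with an H7-N7 distance of 1.03 Å at the reactant end of the path and a B6-H6 distance of 1.23 Å. The optimised transition state then has lengths of 1.41 Å for H7-O1 and 1.39 Å for H6-C2 and 1.12 Å for H7-N7 and 1.37 Å for B6-H6 at the transition state. The forecast of 1.15 Å for H7-N7 is 0.03 Å longer than the calculated value and counts as a hit. On the boron side, the forecast of 1.40 Å for B6-H6 is 0.03 Å longer than the calculated value and counts as a hit.

Distances alone leave open how far each bond has travelled, and that calls for bond orders: the charges are IAO charges and the bond orders are of Wiberg's kind, in the IAO basis, at B3LYP-D3(BJ)/def2-SVP. For the pair on partner A, H7-N7 has covered 25% of the way to its product bond order at the transition state, and B6-H6 has covered 47% of the way to its product bond order. The blind forecast that B6-H6 would be further along than H7-N7 at the transition state holds: at the transition state, B6-H6 is further along than H7-N7. For the pair being made, H7-O1 has covered 25% of the way to its product bond order at the transition state, and H6-C2 has covered 45% of the way to its product bond order. The proton's two bonds go as a pair: along the path H7-O1 and H7-N7 change together. Where does that put the saddle point between the two ends? The four forming and breaking bonds have made 35% of their change in bond order on average at the transition state, and this is an early transition state. The path has a single stage.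

Which molecule gives up electrons on the way there? Partner A has given up 0.28 e of charge at the transition state, and partner B has taken up 0.28 e of charge at the transition state.

Then comes the question a synthetic chemist asks first, how high the climb is. For the energies, the setting, unless another is named: free energy (low modes after Grimme, 1 M), ωB97M-V/def2-TZVP//B3LYP-D3(BJ)/def2-SVP, the gas phase, with a barrier measured from the separated molecules. The calculation arrives at a barrier that comes to 12.3 kcal/mol in free energy (low modes after Grimme, 1 M) above the separated molecules at ωB97M-V/def2-TZVP//B3LYP-D3(BJ)/def2-SVP in the gas phase. The blind forecast of 26.0 kcal/mol for the barrier in free energy (low modes after Grimme, 1 M) above the separated molecules at ωB97M-V/def2-TZVP//B3LYP-D3(BJ)/def2-SVP in the gas phase lies 13.7 kcal/mol over the calculated value.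

What does it cost to get each molecule into shape? The electronic distortion energy of partner A at B3LYP-D3(BJ)/def2-SVP in the gas phase, 17.6 kcal/mol, is larger than that of partner B, 11.8 kcal/mol. Set against that cost stands an electronic interaction energy of -34.1 kcal/mol between the two distorted partners at the transition state at B3LYP-D3(BJ)/def2-SVP in the gas phase. And where does the step end? It ends with a reaction energy that comes to -25.9 kcal/mol in free energy (low modes after Grimme, 1 M) between the separate, relaxed molecules of the two sides at ωB97M-V/def2-TZVP//B3LYP-D3(BJ)/def2-SVP in the gas phase.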